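The bonds to be made and broken lie between the labelled atoms of the reaction as drawn: `FC(F)(F)[C:2]([CH:4]=[C:10]=[O:5])=[O:3].COCC[CH:7]=[O:6]>>COCC[C@@H:7]1[O:3][C:2](C(F)(F)F)=[CH:4][C:10](=[O:5])[O:6]1`.

As drawn, from left to right, this step is a [4+2] cycloaddition of an alpha-oxoketene with a carbonyl compound to a 1,3-dioxin-4-one.

Which atoms are newly joined? O3-C7 forms between the ketone oxygen and the aldehyde carbon. C10-O6 forms between the ketene carbon and the aldehyde oxygen. No pair of atoms bonded on the left comes apart on the right.

What, then, is gone from the left side? The bonds that are lost are double bonds, each of which leaves a single bond between its atoms. C7-O6 drops to a single bond. O3-C2 drops to a single bond, and C4-C10 drops to a single bond. C2-C4 rises to a double bond.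

What are the two molecules on the left? One is the oxoketene: C10 is the ketene carbon, double-bonded to O5 and to C4. C4 carries one hydrogen and is joined to C2, the ketone carbon, which carries O3 and a trifluoromethyl group. The other is an aldehyde: C7 is double-bonded to O6 and carries one hydrogen and a chain of two methylene groups that ends in a methoxy group.

What stands on the right? A single molecule contains all the atoms of both partners, and its ring has six members, four carbons and two oxygens. The ring runs C7, O3, C2, C4, C10, O6 and back to C7. C7, bonded to both ring oxygens, is the one stereocentre, drawn with a defined configuration. C10 is now the carbonyl carbon of a cyclic ester.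

All energies are electronic energies in the gas phase; the geometries come from B3LYP-D3(BJ)/def2-SVP and stay the same at both levels; reaction energies are differences between the separate, relaxed molecules of the two sides.

This step's reaction energy is -27.2 kcal/mol at B3LYP/def2-SVP and -32.9 kcal/mol at B3LYP-D3(BJ)/def2-SVP; that is a shift of -5.7 kcal/mol.

In this class, with 473 steps counted, shifts run from -7.6 kcal/mol to -4.3 kcal/mol in eight cases of ten, with a median of -6.1 kcal/mol; this step, one of those counted, lies inside that span.

As to a further step of the class, its reaction energy at B3LYP/def2-SVP less 6.1 kcal/mol stands for the one at B3LYP-D3(BJ)/def2-SVP, usually to within 1.8 kcal/mol, that span's farthest reach from its median; that margin is on the change of level alone.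

For this step the rule yields -27.2 kcal/mol less 6.1 kcal/mol, that is -33.3 kcal/mol; the calculation at B3LYP-D3(BJ)/def2-SVP has -32.9 kcal/mol; the difference, 0.4 kcal/mol, is inside the margin.

How often such an estimate holds was counted on some computed cases of the class; for further cases it may hold less often.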